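Take the bonds in `C[S-:2].C[S@+:1](Cc1ccc(F)cc1)[CH3:3]>>C[S:2][CH3:3].C[S:1]Cc1ccc(F)cc1`: S2-C3 forms and C3-S1 breaks. The step drawn here, read from left to right, is a bimolecular nucleophilic substitution at an onium salt by an anion. Read the structures with me. S2 carries the negative charge and one methyl group. S1 carries the positive charge and three carbon groups: the methyl group C3, a second methyl group, and a methylene that links it to a benzene ring with fluorine at the para position. So C3 travels from S1 to S2, and both products are neutral.

What do you want to know about this step? How high is its barrier? And when someone quotes the barrier, which energy do they mean, and from which zero do they count?

Let us agree on a reference. The setting, unless another is named: electronic energy, ωB97M-V/def2-TZVP//B3LYP-D3(BJ)/ma-def2-SVP (with p functions on hydrogen), a conductor-like polarizable continuum model of acetonitrile, with a barrier measured from the separated molecules; the geometries were optimised in that medium too. In that setting the calculation gives a barrier of 12.4 kcal/mol in electronic energy above the separated molecules at ωB97M-V/def2-TZVP//B3LYP-D3(BJ)/ma-def2-SVP (with p functions on hydrogen) in a conductor-like polarizable continuum model of acetonitrile.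

Now go through the kinds of energy, one at a time, with the same zero. What does the zero-point energy do? The saddle point comes out at a barrier of 11.9 kcal/mol in electronic energy with zero-point energy above the separated molecules at ωB97M-V/def2-TZVP//B3LYP-D3(BJ)/ma-def2-SVP (with p functions on hydrogen) in a conductor-like polarizable continuum model of acetonitrile. Next, the enthalpy: here you have a barrier of 12.4 kcal/mol in enthalpy above the separated molecules at ωB97M-V/def2-TZVP//B3LYP-D3(BJ)/ma-def2-SVP (with p functions on hydrogen) in a conductor-like polarizable continuum model of acetonitrile.

The next quantity is the one that transition-state theory ties to the rate constant: the work it takes, at a given temperature, to bring the starting point up to the transition state. For this saddle point the calculation has a barrier of 20.5 kcal/mol in free energy (harmonic, 1 atm) above the separated molecules at ωB97M-V/def2-TZVP//B3LYP-D3(BJ)/ma-def2-SVP (with p functions on hydrogen) in a conductor-like polarizable continuum model of acetonitrile. What about the low modes? Their separate treatment gives a barrier of 22.0 kcal/mol in free energy (low modes after Grimme, 1 atm) above the separated molecules at ωB97M-V/def2-TZVP//B3LYP-D3(BJ)/ma-def2-SVP (with p functions on hydrogen) in a conductor-like polarizable continuum model of acetonitrile. And the standard state? Switch it and you find a barrier of 18.6 kcal/mol in free energy (harmonic, 1 M) above the separated molecules at ωB97M-V/def2-TZVP//B3LYP-D3(BJ)/ma-def2-SVP (with p functions on hydrogen) in a conductor-like polarizable continuum model of acetonitrile. Its partner with the treated low modes is a barrier of 20.1 kcal/mol in free energy (low modes after Grimme, 1 M) above the separated molecules at ωB97M-V/def2-TZVP//B3LYP-D3(BJ)/ma-def2-SVP (with p functions on hydrogen) in a conductor-like polarizable continuum model of acetonitrile.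

Now the other question: from where do you count? So far the zero has been the separated molecules. The two partners also form a complex, and that complex is a minimum at the reactant end of the path. Count from there and the saddle point has a barrier of 19.8 kcal/mol in electronic energy above the complex of the two partners at ωB97M-V/def2-TZVP//B3LYP-D3(BJ)/ma-def2-SVP (with p functions on hydrogen) in a conductor-like polarizable continuum model of acetonitrile. The free-energy count from the same place gives a barrier of 19.1 kcal/mol in free energy (harmonic, 1 atm) above the complex of the two partners at ωB97M-V/def2-TZVP//B3LYP-D3(BJ)/ma-def2-SVP (with p functions on hydrogen) in a conductor-like polarizable continuum model of acetonitrile.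

How far apart do the two zeros lie? Counted from the complex of the two partners the barrier in electronic energy at B3LYP-D3(BJ)/ma-def2-SVP (with p functions on hydrogen) in a conductor-like polarizable continuum model of acetonitrile is 5.7 kcal/mol higher than counted from the separated molecules. The depth of the complex is no sharp number here: in a double-zeta basis close partners borrow each other's basis functions, and that lowers both the complex and the transition state by a few kcal/mol against the separated molecules.

Where does the step lead once it has passed the saddle point? The path ends with a reaction energy of -29.2 kcal/mol in electronic energy between the minima at the two ends of the path at ωB97M-V/def2-TZVP//B3LYP-D3(BJ)/ma-def2-SVP (with p functions on hydrogen) in a conductor-like polarizable continuum model of acetonitrile. The step also has a reaction energy of -27.7 kcal/mol in electronic energy between the minima at the two ends of the path at B3LYP-D3(BJ)/ma-def2-SVP (with p functions on hydrogen) in a conductor-like polarizable continuum model of acetonitrile.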